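What sits on the reacting atoms? Both reactions start from the same alcohol, `CO`, and a trifluoromethyl ketone. One ketone is `[O:5]=[C:6](c1ccccn1)C(F)(F)F` and the other is `CC(C)C[C:6](=[O:5])C(F)(F)F`. In each, the carbonyl carbon C6 carries the trifluoromethyl group and one further group, and that further group is the one change. It stands directly on C6, an atom that gains a bond. The 2-pyridyl group is a six-membered ring with its nitrogen next to the attachment carbon. The isobutyl group is an open chain: a methylene, then a carbon bearing two methyl groups.

Which bonds change? With labels, the 2-pyridyl reaction is `[CH3:4][OH:1].FC(F)(F)[C:6](c1ccccn1)=[O:5]>>[CH2:4]=[O:1].FC(F)(F)[C@H:6](c1ccccn1)[OH:5]` and the isobutyl reaction is `[CH3:4][OH:1].CC(C)C[C:6](C(F)(F)F)=[O:5]>>[CH2:4]=[O:1].CC(C)C[C@@H:6](C(F)(F)F)[OH:5]`. H4 moves from C4 to C6, and H1 moves from O1 to O5. H4-C6 and H1-O5 form, while H4-C4 and O1-H1 break. C4-O1 rises to a double bond, and C6-O5 drops to a single bond.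

What should the one change do? The forecaster reasoned that the barrier would respond mainly to how electrophilic C6 was and how well the developing negative charge could be accommodated. It expected the isobutyl chain to push electron density toward the carbonyl and to offer no way of delocalizing that charge. The 2-pyridyl ring should withdraw density and accept charge by conjugation. Some conjugative stabilization of the ketone might work against this, but the forecaster judged that the electrophilicity effect would outweigh it. The forecaster concluded that the 2-pyridyl member would have the lower barrier, and it guessed a size for the gap.

What follows is electronic energy at ωB97M-V/def2-TZVP on geometries from B3LYP-D3(BJ)/def2-SVP in the gas phase wherever nothing else is named, with each barrier counted from the separated molecules. On the order of the two members, the blind forecast that the 2-pyridyl member would have the lower barrier holds: the barrier in electronic energy above the separated molecules at ωB97M-V/def2-TZVP//B3LYP-D3(BJ)/def2-SVP in the gas phase for the isobutyl member, 29.7 kcal/mol, is higher than that for the 2-pyridyl member, 28.5 kcal/mol. The blind forecast of 3.0 kcal/mol for the gap by which the 2-pyridyl member would lie below the other, both barriers taken in electronic energy above the separated molecules at ωB97M-V/def2-TZVP//B3LYP-D3(BJ)/def2-SVP in the gas phase, came out 1.8 kcal/mol too large, which counts as a hit. Taken from one member to the other, the barrier in electronic energy above the separated molecules at ωB97M-V/def2-TZVP//B3LYP-D3(BJ)/def2-SVP in the gas phase of the isobutyl member lies 1.2 kcal/mol above that of the 2-pyridyl member.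

What do the two transition states look like? The varied group stands on C6. The bond to ask about next is H4-C6, then H1-O5, H4-C4 and O1-H1. The bond orders are of Wiberg's kind, in the IAO basis, at B3LYP-D3(BJ)/def2-SVP. H4-C6, H1-O5, H4-C4 and O1-H1 are about equally far along at the transition state of the 2-pyridyl member, and at the transition state of the isobutyl member, H4-C6, H1-O5, H4-C4 and O1-H1 are about equally far along. The transition state is central in both members. Set side by side, the two members are about the same in the mean share of their change in bond order that the four forming and breaking bonds have made, the share of its change in bond order that H4-C6 has made, the share of its change in bond order that H1-O5 has made, the share of its change in bond order that H4-C4 has made, the share of its change in bond order that O1-H1 has made and the synchronicity, all at the transition state.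

Where does the step end? Both reactions give `C=O`, along with `O[C@@H](c1ccccn1)C(F)(F)F` in one case and `CC(C)C[C@H](O)C(F)(F)F` in the other. For these two ends, the reaction energy in electronic energy between the separate, relaxed molecules of the two sides at ωB97M-V/def2-TZVP//B3LYP-D3(BJ)/def2-SVP in the gas phase for the isobutyl member, 0.7 kcal/mol, is higher than that for the 2-pyridyl member, -3.5 kcal/mol.

What remains of the gap with the method used for the geometries? The barrier in electronic energy above the separated molecules at B3LYP-D3(BJ)/def2-SVP in the gas phase for the 2-pyridyl member, 19.7 kcal/mol, and that for the isobutyl member, 19.9 kcal/mol, are about the same.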